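`COC(=O)c1ccc([C@@:3]2(C)[CH2:8][C:6](=O)[O:4]2)cc1`

C8-C3 and O4-C6 are the two bonds that have to break in `COC(=O)c1ccc([C@@:3]2(C)[CH2:8][C:6](=O)[O:4]2)cc1>>COC(=O)c1ccc([C:3](C)=[O:4])cc1.O=[C:6]=[CH2:8]`. The step drawn here, read from left to right, is a [2+2] cycloreversion of a beta-lactone to a ketene and a carbonyl compound. Is any bond made between atoms that start apart? No: you look for a new partner on any labelled atom and find none, and two bonds that already stand change their order instead. What are you looking at on the left? A four-membered ring of C3, C8, C6 and O4. C6 is the carbonyl carbon of the lactone: it carries an exocyclic oxygen through a double bond, and O4 and C8 through single bonds. C8 is a methylene group lying between C6 and C3. What sits on C3? Four different partners: O4, C8, a methyl group and a benzene ring, and that benzene ring bears a methyl ester group para to C3. The drawing gives C3 a defined configuration. Now turn to the right-hand side. C3-O4 rises to a double bond, and this gives you the ketone, in which C3 has three neighbours and is no longer a stereocentre. C8-C6 rises to a double bond as well, and C8, C6 and the exocyclic oxygen of C6 make up the ketene. Barriers are told in electronic energy, at B3LYP-D3(BJ)/def2-SVP; barriers are heights above the reactant at its lowest located minimum; the geometries are those optimised in the gas phase, and a solvent model enters by single-point energies on them. The barrier of this step is 47.6 kcal/mol in a conductor-like polarizable continuum model of acetonitrile, 48.0 kcal/mol in the SMD (solvation model based on density) continuum model of acetonitrile: the change of model shifts the barrier by +0.4 kcal/mol. Looking at all 167 counted steps of this class, the shifts centre on a median of +0.5 kcal/mol, with eight of ten inside +0.3 kcal/mol to +0.8 kcal/mol; this step, itself counted, lies within that span. Should a further step of the class come up, the class's rule gives that step's barrier in the SMD model of acetonitrile as the one in the conductor-like model of acetonitrile plus 0.5 kcal/mol, the margin being 0.3 kcal/mol, the farthest that the span runs from its median; no error of a continuum model is in that margin, only the spread of the shift; with 0.3 kcal/mol of margin on 0.5 kcal/mol, eight cases of ten share the sign of the shift, while its size runs from +0.3 kcal/mol to +0.8 kcal/mol. Worked through for this step, 47.6 kcal/mol plus 0.5 kcal/mol equals 48.1 kcal/mol; the barrier computed in the SMD model of acetonitrile is 48.0 kcal/mol, and that leaves 0.1 kcal/mol, inside the margin; without the 0.5 kcal/mol of the rule the gap is 0.4 kcal/mol. On the same geometries the more reliable ωB97M-V/def2-TZVP puts this step's gas-phase barrier 7.1 kcal/mol higher than B3LYP-D3(BJ)/def2-SVP does.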